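Which bonds does this step make and which does it take apart, and between which atoms of the two reacting molecules? In `O=[C:3]=[CH2:6].CC[C:7]#[C:5]N(C)C(C)=O>>CC[C:7]1=[C:5](N(C)C(C)=O)[C:3](=O)[CH2:6]1`, C5 carries a nitrogen atom that bears a methyl group and an acetyl group, C7 carries an ethyl group, C6 is a methylene end with two hydrogens, and C3 carries the oxygen atom through a double bond. The step drawn here, read from left to right, is a [2+2] cycloaddition of a ketene with an alkyne to a cyclobutenone. Two molecules stand on the left. The ketene `[CH2:6]=[C:3]=O` is a chain of oxygen, C3 and C6, with C3 double-bonded to each of its two neighbours. The alkyne `CC[C:7]#[C:5]N(C)C(C)=O` has C5 and C7 joined by a triple bond. One molecule stands on the right, the cyclobutenone `CC[C:7]1=[C:5](N(C)C(C)=O)[C:3](=O)[CH2:6]1`, which contains a four-membered ring. C6-C7 is a new bond, and C3-C5 is a new bond. C6-C3 drops to a single bond. C5-C7, triple on the left, is double on the right. The drawing marks no bond as broken. In the ring, the nitrogen substituent stands on the carbon next to the carbonyl carbon, and the ethyl group stands on the carbon next to the methylene carbon. All energies are electronic energies in the gas phase; one set of geometries, optimised at B3LYP-D3(BJ)/def2-SVP, serves both levels; a reaction energy is the difference between the separate, relaxed molecules of the two sides. This step's reaction energy is -39.8 kcal/mol at M06-2X/def2-TZVP and -43.5 kcal/mol at ωB97M-V/def2-TZVP, a shift of -3.7 kcal/mol. Among the 76 steps counted for this class, the shift has a median of -3.7 kcal/mol, eight of ten from -4.7 kcal/mol to -2.7 kcal/mol; among those counted, this step lies inside that span. As to a further step of the class, take 3.7 kcal/mol off its reaction energy at M06-2X/def2-TZVP to estimate the one at ωB97M-V/def2-TZVP, give or take 1.0 kcal/mol (how far that span reaches from its median); the margin is on the shift between the two levels alone, not on how accurate either level is. On this step -39.8 kcal/mol less 3.7 kcal/mol gives -43.5 kcal/mol, which is the value computed at ωB97M-V/def2-TZVP to the tenth.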